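`NC(=O)[CH:3]1[O:9][C:2](=O)[CH2:6]1`

All four reactants are four-membered lactones. In each drawn ring the carbonyl carbon C2 is bonded to the ring oxygen O9 and to the methylene carbon C6, while C3 joins O9 to C6. The carbamoyl member shows the change in full: `NC(=O)[CH:3]1[O:9][C:2](=O)[CH2:6]1>>NC(=O)[CH:3]=[CH2:6].O=[C:2]=[O:9]`. C6-C2 breaks and C3-O9 breaks, the link between C3 and C6 becomes the double bond of an alkene, C2-O9 rises to a double bond, and C2 leaves with O9 as carbon dioxide. The reacting atoms form a ring of four atoms at the transition state in every member.

The members differ only in the group on C3, the carbon that gives up the ring oxygen. In `NC(=O)[CH:3]1[CH2:6][C:2](=O)[O:9]1` that group is a carbamoyl group, attached through its carbonyl carbon. The hydrogen member `O=[C:2]1[CH2:6][CH2:3][O:9]1` has a plain methylene group at that place. The hydroxy member `O=[C:2]1[CH2:6][CH:3](O)[O:9]1` puts a second oxygen on C3, and the methyl member `C[CH:3]1[CH2:6][C:2](=O)[O:9]1` puts a carbon there. The varied group thus sits directly on one end of a breaking bond and on one end of the coming alkene, two bonds away from C2.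

From the structures alone, the forecaster reasoned that the two ring bonds would not break evenly. It thought that the bond from C3 to the ring oxygen would run ahead of the carbon-carbon bond, so that C3 would carry some positive charge at the transition state. The forecaster expected that a lone pair on the hydroxy oxygen would feed that centre best and would give the lowest barrier. The methyl group was thought to donate more weakly and should come next. For the carbamoyl group the forecaster argued that conjugation with the forming double bond would outweigh an inductive penalty, which should place it below the parent. The hydrogen member was expected to offer nothing to the charge or the alkene and should have the highest barrier.

Before any energy is quoted the convention has to be fixed: what follows is electronic energy at ωB97M-V/def2-TZVP on geometries from B3LYP-D3(BJ)/def2-SVP in the gas phase wherever nothing else is named, with each barrier counted from the minimum at the reactant end of the path. On the ranking of the four, the blind forecast that the barriers would rise in the order the hydroxy member, the methyl member, the carbamoyl member and the hydrogen member holds as far as the calculation tells them apart: in rising order of the barrier in electronic energy above the minimum at the reactant end of the path at ωB97M-V/def2-TZVP//B3LYP-D3(BJ)/def2-SVP in the gas phase: the hydroxy member, 33.1 kcal/mol; the methyl member, 41.3 kcal/mol; the carbamoyl member, 44.5 kcal/mol, and the hydrogen member, 44.6 kcal/mol, about the same. The spread of these values amounts to a range of 11.5 kcal/mol between the lowest and the highest value of the barrier in electronic energy above the minimum at the reactant end of the path at ωB97M-V/def2-TZVP//B3LYP-D3(BJ)/def2-SVP in the gas phase in the series. On the geometry level itself the calculation finds a range of 12.7 kcal/mol between the lowest and the highest value of the barrier in electronic energy above the minimum at the reactant end of the path at B3LYP-D3(BJ)/def2-SVP in the gas phase in the series.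

The next matter is how the two breaking bonds share the work at the saddle point, and here by bond order is meant the Wiberg bond order in the IAO basis, at B3LYP-D3(BJ)/def2-SVP. For the bond at the substituted carbon the values stand in rising order of the share of its change in bond order that C3-O9 has made at the transition state: the hydrogen member, 71%; the methyl member, 77%, and the carbamoyl member, 80%, and the hydroxy member, 82%, about the same. The other breaking bond can be followed through two members: C6-C2 has made 47% of its change in bond order at the transition state of the hydrogen member, and C6-C2 has made 34% of its change in bond order at the transition state of the hydroxy member. How evenly the bonds change is condensed into one index, given in rising order of the synchronicity at the transition state: the hydroxy member, 0.59; the carbamoyl member, 0.65; the methyl member, 0.71; the hydrogen member, 0.80. As to position along the path, the transition state is central in all four members.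

The same bond can also be followed as a distance, and the optimised saddle points give it in rising order of the length of C3-O9 at the transition state: the hydrogen member, 2.07 Å; the methyl member, 2.14 Å; the carbamoyl member, 2.19 Å; the hydroxy member, 2.23 Å. Does this distance go along with the barrier?

Among the four members, in four of the five pairs that differ in both, the lower barrier in electronic energy above the minimum at the reactant end of the path at ωB97M-V/def2-TZVP//B3LYP-D3(BJ)/def2-SVP in the gas phase goes with the longer C3-O9 distance at the transition state, in the other one with the shorter.

Now the reaction energies. The computed values include a reaction energy of -11.0 kcal/mol in electronic energy between the minima at the two ends of the path at ωB97M-V/def2-TZVP//B3LYP-D3(BJ)/def2-SVP in the gas phase for the hydrogen member. Next to it stands a reaction energy of -9.8 kcal/mol in electronic energy between the minima at the two ends of the path at ωB97M-V/def2-TZVP//B3LYP-D3(BJ)/def2-SVP in the gas phase for the carbamoyl member. Then comes a reaction energy of -9.3 kcal/mol in electronic energy between the minima at the two ends of the path at ωB97M-V/def2-TZVP//B3LYP-D3(BJ)/def2-SVP in the gas phase for the methyl member. The fourth lactone has a reaction energy of -8.7 kcal/mol in electronic energy between the minima at the two ends of the path at ωB97M-V/def2-TZVP//B3LYP-D3(BJ)/def2-SVP in the gas phase for the hydroxy member. Does the reaction energy go along with the barrier among these four?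

Among the four members, in every pair that differs in both, the lower barrier in electronic energy above the minimum at the reactant end of the path at ωB97M-V/def2-TZVP//B3LYP-D3(BJ)/def2-SVP in the gas phase goes with the higher reaction energy between the minima at the two ends of the path; in two further pairs the barrier differs though the reaction energy does not.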